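Start from the drawing, `C[CH:9](O)/[CH:5]=[CH:8]\N>>C[C:9]1(O)[CH:8](N)[CH2:5]1`: C9 carries a methyl group, a hydroxyl group and H9, and its neighbour C5 is one end of the double bond C5-C8, whose other end, C8, carries an amino group. C5 and C8 each also have one hydrogen of their own, and H9 is the one hydrogen on C9. A carbon-carbon bond forms, a carbon-hydrogen bond forms, a carbon-hydrogen bond breaks and a carbon-carbon double bond becomes a single bond: this pattern the step shares with the other members of its class, steps that start from one molecule, all from a public data set, all recomputed alike. In the steps of one class the same bonds change and the same ones share an atom; the members have at most 9 non-hydrogen atoms. The reactant `C[CH:9](O)/[CH:5]=[CH:8]\N` is a neutral open chain of four carbons, an alcohol at C9 and an enamine at C8. H9 is the atom that changes partner: the C9-H9 bond breaks and the C5-H9 bond forms, and the hydrogen ends up one carbon along, on C5. The C9-C8 bond forms, joining the alcohol carbon to the carbon with the amino group, and C5-C8 drops to a single bond. At the saddle point the reacting atoms form a ring of four atoms: C9, H9, C5 and C8. The product `C[C:9]1(O)[CH2:5][CH:8]1N` is a cyclopropane, with a new three-membered ring of C9, C8 and C5. In it C9 bears the methyl and hydroxyl groups, C8 bears the amino group and one hydrogen, and C5 is a methylene carbon bearing the former H9 and its own hydrogen. Both barriers are electronic energies in the gas phase, counted from the minimum at the reactant end of the path, on geometries from B3LYP-D3(BJ)/def2-SVP. Between B3LYP/def2-SVP and B3LYP-D3(BJ)/def2-SVP this step's barrier moves by -0.6 kcal/mol: from 81.6 kcal/mol to 81.0 kcal/mol. Its class, 53 steps computed alike, has a median of +0.1 kcal/mol for that change, with eight of ten from -0.6 kcal/mol to +0.7 kcal/mol: this step lies at the lower edge of that span. From B3LYP/def2-SVP to B3LYP-D3(BJ)/def2-SVP the class hardly moves in the median, by +0.1 kcal/mol; a next step of this class computed alike is best given the allowance: 0.7 kcal/mol around its barrier at B3LYP/def2-SVP with the median added, which held for eight of ten or more of the counted steps. This step's own two misses: 0.6 kcal/mol with nothing added, 0.7 kcal/mol with the median added (81.7 kcal/mol against 81.0 kcal/mol); the second is within the allowance; on this step the median added makes the miss larger, not smaller. This step is one of the 53 steps counted.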